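`CC[c:9]1[nH][n:4][c:5](C)[cH:8]1`

Student: How high is the barrier for closing C9 onto N4 in this pyrazole, and how close did a forecast made from the drawings alone come?

Begin with what the forecaster could see, and what not. It had the two structures, `CC[c:9]1[cH:8][c:5](C)[n:4][nH]1` and `CCC12C=C(C)N1N2`, the bonds that change, and the level and medium of the calculation. It had no energy, no length and no bond order.

The drawings themselves say this. The reactant is a five-membered ring. C9 carries the ethyl group and is bonded to C8 and to the nitrogen that bears hydrogen. C5 carries the methyl group and is bonded to C8 and to N4. In the product a new bond C9-N4 forms across the ring. That gives a three-membered ring of C9, N4 and the nitrogen with hydrogen, and this ring shares the C9-N4 edge with a four-membered ring of C9, C8, C5 and N4. No bond breaks.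

The forecaster reasoned that the pi system of the ring would have to be taken apart to pay for one new sigma bond. It reasoned that the ring would have to bend and that C9 and N4 would have to become pyramidal. The two alkyl groups were expected to matter little to the cost. On the geometry, the forecaster argued that the new bond should be substantially made before any stabilization appeared, so the gap between the two atoms should already have closed beyond the midpoint of its way. The saddle point was expected to look like the bicyclic product.

Now the calculation. For the transition state it gives C9-N4 at 1.90 Å at the transition state, with a single imaginary frequency of 808i cm-1. The closed ring shows C9-N4 at 1.46 Å at the product end of the path. A word on definitions: the bond orders are of Wiberg's kind, in the IAO basis and the charges are IAO charges, at B3LYP-D3(BJ)/def2-SVP. The calculation then gives a bond order of 0.46 for C9-N4 at the transition state, and C9-N4 has made 39% of its change in bond order. The carbon goes from C9 with a charge of 0.07 e at the reactant end of the path to C9 with a charge of 0.33 e at the transition state. As for the course of the path, the path has a single stage.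

For the energies, energies are given in electronic energy at ωB97M-V/def2-TZVP//B3LYP-D3(BJ)/def2-SVP in the gas phase, unless something else is named, and a barrier is counted from the minimum at the reactant end of the path. The calculation gives a barrier of 101.4 kcal/mol in electronic energy above the minimum at the reactant end of the path at ωB97M-V/def2-TZVP//B3LYP-D3(BJ)/def2-SVP in the gas phase. For the step as a whole it gives a reaction energy of 76.6 kcal/mol in electronic energy between the minima at the two ends of the path at ωB97M-V/def2-TZVP//B3LYP-D3(BJ)/def2-SVP in the gas phase.

Then the verdicts, item by item. On the length of the new bond: the blind forecast of 1.80 Å for C9-N4 at the transition state came out 0.10 Å too short, which counts as a hit. On the position of the saddle point: the blind forecast that the transition state would be late does not hold: this is an early transition state. On the barrier: the blind forecast of 85.0 kcal/mol for the barrier in electronic energy above the minimum at the reactant end of the path at ωB97M-V/def2-TZVP//B3LYP-D3(BJ)/def2-SVP in the gas phase came out 16.4 kcal/mol too low.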